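I start with what is drawn. One molecule is `CO[c:3]1[cH:4][cH:2]o[cH:7]1`, a five-membered ring with its oxygen between C2 and C7. A methoxy group sits on C3. C3 is joined to C7 and C4, and C4 is joined to C2. Its partner is `FC[CH:9]=[O:1]`, where C9 carries a fluoromethyl group and a double bond to O1.

Now the fork. I see two ways to join these molecules. In the para paths, C2-C9 forms and C7-O1 forms, as in `CO[c:3]1[cH:4][cH:2]o[cH:7]1.FC[CH:9]=[O:1]>>CO[C:3]1=[CH:4][C@@H:2]2O[C@H:7]1[O:1][C@H:9]2CF`. In the meta paths, C7-C9 forms and C2-O1 forms, as in `CO[c:3]1[cH:4][cH:2]o[cH:7]1.FC[CH:9]=[O:1]>>CO[C:3]1=[CH:4][C@H:2]2O[C@@H:7]1[C@H:9](CF)[O:1]2`. Each way comes in an exo and an endo form. That gives me four names: exo para, exo meta, endo meta and endo para. In all four, C3-C4 rises to a double bond and C9-O1 drops to a single bond. The reacting atoms form a ring of six atoms at each transition state.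

What would one expect from these structures? The forecaster reasoned that the methoxy group on C3 would push electron density onto C7. It reasoned that C9 would be the electron-poor end of the carbonyl. The strongest new bond should then join C7 to C9, with O1 closing onto C2. The forecaster expected that both meta paths would lie below both para paths. The forecaster thought that the endo geometry would bring the fluoromethyl group close to the ring atoms with nothing to repay it. Exo should lie below endo within each pair. The methoxy effect should outweigh that difference. So the barriers should rise through exo meta, endo meta, exo para and endo para.

Unless something else is named, an energy here is an electronic energy at ωB97M-V/def2-TZVP on geometries from B3LYP-D3(BJ)/def2-SVP in the gas phase and a barrier is counted from the separated molecules. The blind forecast that the barriers would rise in the order the exo meta path, the endo meta path, the exo para path and the endo para path holds as far as the calculation tells them apart: in rising order of the barrier in electronic energy above the separated molecules at ωB97M-V/def2-TZVP//B3LYP-D3(BJ)/def2-SVP in the gas phase: the exo meta path, 15.2 kcal/mol, and the endo meta path, 15.9 kcal/mol, about the same; the endo para path, 20.7 kcal/mol, and the exo para path, 20.9 kcal/mol, about the same.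

I go to the transition states themselves. Charges are IAO charges and bond orders are Wiberg bond orders in the IAO basis, at B3LYP-D3(BJ)/def2-SVP. The transition state is central in all four paths.

I take exo para. On average the two forming bonds stand at 51% of their change in bond order at the transition state of the exo para path, with a synchronicity of 0.75 at the transition state of the exo para path. At the transition state of the exo para path, C2-C9 is further along than C7-O1.

I turn to exo meta. On average the two forming bonds stand at 50% of their change in bond order at the transition state of the exo meta path, with a synchronicity of 0.69 at the transition state of the exo meta path. At the transition state of the exo meta path, C2-O1 is less advanced than C7-C9.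

Endo meta is next. On average the two forming bonds stand at 53% of their change in bond order at the transition state of the endo meta path, with a synchronicity of 0.72 at the transition state of the endo meta path. C7-C9 is further along than C2-O1 at the transition state of the endo meta path.

Endo para remains. On average the two forming bonds stand at 52% of their change in bond order at the transition state of the endo para path, with a synchronicity of 0.76 at the transition state of the endo para path. At the transition state of the endo para path, C7-O1 is less advanced than C2-C9.

I check the carbonyl oxygen too. For the exo pair, the optimised structures have O1 with a charge of -0.51 e at the transition state of the exo para path and O1 with a charge of -0.54 e at the transition state of the exo meta path. For the endo pair, they have O1 with a charge of -0.52 e at the transition state of the endo meta path and O1 with a charge of -0.50 e at the transition state of the endo para path.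

Now the two meta paths, side by side. The barrier in electronic energy above the separated molecules at ωB97M-V/def2-TZVP//B3LYP-D3(BJ)/def2-SVP in the gas phase of the endo meta path and that of the exo meta path lie 0.7 kcal/mol apart, which counts as about the same. The exo meta path and the endo meta path lie too close to name a winner.

I set the para paths beside exo meta. The barrier in electronic energy above the separated molecules at ωB97M-V/def2-TZVP//B3LYP-D3(BJ)/def2-SVP in the gas phase of the exo meta path lies 5.7 kcal/mol below that of the exo para path. The barrier in electronic energy above the separated molecules at ωB97M-V/def2-TZVP//B3LYP-D3(BJ)/def2-SVP in the gas phase of the endo para path lies 5.5 kcal/mol above that of the exo meta path. Across all four I note a range of 5.7 kcal/mol between the lowest and the highest value of the barrier in electronic energy above the separated molecules at ωB97M-V/def2-TZVP//B3LYP-D3(BJ)/def2-SVP in the gas phase in the series.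

Now the products. The calculation gives a reaction energy of -7.5 kcal/mol in electronic energy between the separate, relaxed molecules of the two sides at ωB97M-V/def2-TZVP//B3LYP-D3(BJ)/def2-SVP in the gas phase on the exo para path. Next comes a reaction energy of -7.9 kcal/mol in electronic energy between the separate, relaxed molecules of the two sides at ωB97M-V/def2-TZVP//B3LYP-D3(BJ)/def2-SVP in the gas phase on the exo meta path. Then I have a reaction energy of -6.9 kcal/mol in electronic energy between the separate, relaxed molecules of the two sides at ωB97M-V/def2-TZVP//B3LYP-D3(BJ)/def2-SVP in the gas phase on the endo meta path. I finish with a reaction energy of -6.5 kcal/mol in electronic energy between the separate, relaxed molecules of the two sides at ωB97M-V/def2-TZVP//B3LYP-D3(BJ)/def2-SVP in the gas phase on the endo para path.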